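On seeing `C(NO)(=O)c1c2[CH2:1]N(c3nc4c(cccc4)s3)Cc2ccc1.O=C1c2ccccc2C(=O)[N:4]1[O:9]>>ONC(c1cccc2CN([CH:1]c21)c1sc2ccccc2n1)=O.C1([N:4](C(c2ccccc21)=O)[OH:9])=O`, the forecaster thought at once of the ring carbon C1 that gives up H1. The forecaster had the drawings, the bonds that change, the method and the questions, but no number. In kind, the step is a hydrogen atom transfer to the phthalimide N-oxyl radical. As drawn, the C1-H1 bond breaks and the H1-O9 bond forms on the oxygen of the phthalimide oxyl.

The forecaster reasoned that C1 would be benzylic and next to the ring nitrogen. The radical should then gain stabilisation from the arene and from the nitrogen lone pair. The forecaster thought that the five-membered ring would hold that lone pair in reasonable alignment with the breaking bond, and that this would weaken the bond further. Against this, the lone pair should be partly delocalised into the benzothiazole ring. That should make the carbon-hydrogen bond somewhat stronger and the polar match with the electrophilic oxyl less favourable. The oxygen-hydrogen bond in the hydroxyimide was expected to be fairly strong. The forecaster argued that the hydroxamic acid group at the ortho position would be mildly electron-withdrawing and would raise the barrier slightly. Loss of zero-point energy in the transferring stretch should lower the barrier. A small entropy penalty should raise it. For the transition state the forecaster pictured a stretched C1-H1 bond and a forming H1-O9 bond well beyond its final length. The forecaster concluded with one figure for the barrier and one for each of these two bonds.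

Now for the calculation. For everything below, the measure is gas-phase free energy (298 K and 1 atm, Grimme's treatment of low modes), from the complex of the two partners. OrbMol v2 (a neural network potential) gave geometries and energies. The potential mimics ωB97M-V/def2-TZVPD. Every electronic energy includes a correction from a small network taught on like steps at the potential's target DFT level.

Moving H1 from C1 to O9 meets a barrier that comes to 15.1 kcal/mol. The blind forecast of 11.0 kcal/mol for the barrier was 4.1 kcal/mol too low. The step as a whole has a reaction energy of -1.5 kcal/mol from one end of the path to the other, the products lying together as one complex. Just one starting conformer and arrangement of the partners was followed.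

Next comes the geometry, bond by bond. For N4-O9, the three structures show N4-O9 measuring 1.25 Å in the path's first minimum, an N4-O9 distance of 1.32 Å at the transition state and an N4-O9 distance of 1.37 Å at the path's product end. On the carbon side, the reactant shows a C1-H1 distance of 1.09 Å at the reactant end, and the transition state shows a C1-H1 distance of 1.27 Å at the saddle. The forecast of 1.28 Å for C1-H1 was 0.01 Å too long. On the oxygen side, the product has an H1-O9 length of 0.98 Å in the path's last minimum, and the transition state has H1-O9 of length 1.29 Å at the saddle. The forecast of 1.26 Å for H1-O9 ended up 0.03 Å too short. Thermal terms come from the uncorrected potential.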